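`C1C[C:9](=[O+:8][O-:4])C1.CC(=O)CC[SH:6]`

What happens to the bonds around C9 and O4 when this thiol meets this carbonyl oxide, and how high is the climb?

The step as drawn is `C1C[C:9](=[O+:8][O-:4])C1.CC(=O)CC[SH:6]>>CC(=O)CC[S:6][C:9]1([O:8][OH:4])CCC1`. The step drawn here, read from left to right, is an addition of the S-H bond of a single thiol molecule across a carbonyl oxide, computed in the gas phase. Partner A is `[O-:4][O+:8]=[C:9]1CCC1`, which bears O4, O8 and C9, and partner B is `CC(=O)CC[SH:6]`, which bears H6 and S6.

Partner A carries a four-membered carbon ring. One ring carbon, C9, is doubly bonded to O8, which holds a formal positive charge and bears O4 with a formal negative charge. Partner B is an open chain: S6 carries H6 at one end, two methylene groups link it to a ketone carbonyl, and a methyl group stands at the other end. Reading the two sides of the arrow, C9-S6 forms, O4-H6 forms and S6-H6 breaks, while C9-O8 drops to a single bond. In the product C9 bears both S6 and O8, and the chain runs on from O8 to O4 and H6. Three questions stand open: how far has each bond come at the saddle point, do the changes run in one go or in separate stages, and which partner gives electrons to the other?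

By bond order is meant the Wiberg bond order in the IAO basis, by charge the IAO charge, at B3LYP-D3(BJ)/def2-SVP. The optimised saddle point has a single imaginary frequency of 254i cm-1 and lengths of 2.62 Å for C9-S6 and 1.60 Å for O4-H6 and 1.44 Å for S6-H6 at the transition state. How far has each bond travelled there? The three forming and breaking bonds have made 20% of their change in bond order on average, and the saddle point is early. For the two bonds to H6, O4-H6 and S6-H6 are about equally far along at the transition state. The carbon-oxygen bond of partner A shows a bond order of 1.40 for C9-O8 at the transition state.

Do the changes come in separate stages? Along the path the bonds change in one stage, and along the path O4-H6 and S6-H6 change together.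

Which partner gives electrons? Partner B has given up 0.05 e of charge at the transition state, and partner A has taken up 0.05 e of charge at the transition state.

The orbitals and the energies remain. Unless something else is named, an energy here is a free energy (low modes after Grimme, 1 M) at ωB97M-V/def2-TZVP on geometries from B3LYP-D3(BJ)/def2-SVP in the gas phase and a barrier is counted from the complex of the two partners. Between the orbitals of the two partners, the gap from the HOMO of partner A to the LUMO of partner B at B3LYP-D3(BJ)/def2-SVP, 5.5 eV, is larger than the gap from the HOMO of partner B to the LUMO of partner A at B3LYP-D3(BJ)/def2-SVP, 4.5 eV.

What does it cost to bend each partner into shape? The electronic distortion energy of partner A at B3LYP-D3(BJ)/def2-SVP in the gas phase, 7.7 kcal/mol, is larger than that of partner B, 6.0 kcal/mol. What do the two partners get back from each other at that geometry? Here the calculation finds an electronic interaction energy of -28.5 kcal/mol between the two distorted partners at the transition state at B3LYP-D3(BJ)/def2-SVP in the gas phase.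

How high is the climb, then? The step has a barrier that comes to 4.5 kcal/mol above the complex of the two partners, in free energy (low modes after Grimme, 1 M) at ωB97M-V/def2-TZVP//B3LYP-D3(BJ)/def2-SVP in the gas phase. Where does it end? The path closes with a reaction energy of -34.1 kcal/mol between the minima at the two ends of the path, in free energy (low modes after Grimme, 1 M) at ωB97M-V/def2-TZVP//B3LYP-D3(BJ)/def2-SVP in the gas phase.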